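I read the drawing first. The dipole is `CC(C)/[CH:5]=[S+:7]/[O-:9]`. An isopropyl group sits on C5, and S7 stands between C5 and O9. The alkene is `c1csc([CH:2]=[CH2:6])c1`. C6 is a bare methylene end, and C2 carries a 2-thienyl ring. The alkene in the other reaction is `C1CC1[CH:2]=[CH2:6]`, with a cyclopropyl ring on C2. The dipole stays as it is. That is the one change, and it sits directly on an atom that gains a bond. I write out the whole step: `CC(C)/[CH:5]=[S+:7]/[O-:9].c1csc([CH:2]=[CH2:6])c1>>CC(C)[C@H:5]1[S:7][O:9][C@H:2](c2cccs2)[CH2:6]1`. C5-C6 forms, O9-C2 forms, and a ring of five atoms closes through C5, S7, O9, C2 and C6.

Now for what one would expect from these structures. The forecaster reasoned that the conjugating 2-thienyl ring should make the alkene both a better donor and a better acceptor. It reasoned that positive charge would build on C2 in the transition state. It expected the 2-thienyl ring to stabilise that charge strongly. It thought a cyclopropyl ring would stabilise that charge less effectively. The forecaster expected the 2-thienyl member to have the lower barrier, and it guessed a figure for the gap.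

Energies are given in electronic energy at ωB97M-V/def2-TZVP//B3LYP-D3(BJ)/def2-SVP in the gas phase, unless something else is named, and a barrier is counted from the separated molecules. Each member's transition state is the exo one; the endo paths are not compared here. The blind forecast that the 2-thienyl member would have the lower barrier holds: the barrier in electronic energy above the separated molecules at ωB97M-V/def2-TZVP//B3LYP-D3(BJ)/def2-SVP in the gas phase for the cyclopropyl member, 18.8 kcal/mol, is higher than that for the 2-thienyl member, 17.3 kcal/mol. As for the size of the gap, the blind forecast of 2.5 kcal/mol for the gap by which the 2-thienyl member would lie below the other, both barriers taken in electronic energy above the separated molecules at ωB97M-V/def2-TZVP//B3LYP-D3(BJ)/def2-SVP in the gas phase, came out 1.0 kcal/mol too large, which counts as a hit. Side by side, the barrier in electronic energy above the separated molecules at ωB97M-V/def2-TZVP//B3LYP-D3(BJ)/def2-SVP in the gas phase of the 2-thienyl member lies 1.5 kcal/mol below that of the cyclopropyl member.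

I go to the transition states now and take the bonds one at a time. The group sits on C2. The bond to ask about is O9-C2. O9-C2 at the transition state of the cyclopropyl member, 2.36 Å, is shorter than that bond at the transition state of the 2-thienyl member, 2.48 Å. Bond orders are Wiberg bond orders in the IAO basis, at B3LYP-D3(BJ)/def2-SVP. Staying with this bond, O9-C2 has covered 26% of the way to its product bond order at the transition state of the cyclopropyl member, and O9-C2 has covered 21% of the way to its product bond order at the transition state of the 2-thienyl member.

The next bond sits at the methylene end. The optimised structures have a C5-C6 distance of 2.11 Å at the transition state of the cyclopropyl member and a C5-C6 distance of 2.08 Å at the transition state of the 2-thienyl member. I check its share of the change as well: the share of its change in bond order that C5-C6 has made at the transition state of the cyclopropyl member, 44%, and that at the transition state of the 2-thienyl member, 46%, are about the same. I stay with the 2-thienyl member for one line: C5-C6 is further along than O9-C2 at the transition state of the 2-thienyl member. Then the place on the path. The transition state is early in both members.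

I move to the end of the step, the rings `CC(C)[C@@H]1C[C@@H](c2cccs2)OS1` and `CC(C)[C@@H]1C[C@@H](C2CC2)OS1`. The reaction energy in electronic energy between the separate, relaxed molecules of the two sides at ωB97M-V/def2-TZVP//B3LYP-D3(BJ)/def2-SVP in the gas phase for the 2-thienyl member, -34.4 kcal/mol, is higher than that for the cyclopropyl member, -36.9 kcal/mol. Now the level used for the geometries. The barrier in electronic energy above the separated molecules at B3LYP-D3(BJ)/def2-SVP in the gas phase for the cyclopropyl member, 7.7 kcal/mol, is higher than that for the 2-thienyl member, 5.1 kcal/mol.

Which way does the O9-C2 distance go with the barrier in this pair?

In this pair the lower barrier in electronic energy above the separated molecules at ωB97M-V/def2-TZVP//B3LYP-D3(BJ)/def2-SVP in the gas phase goes with the longer O9-C2 distance at the transition state.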